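The forecaster could see the structures, the bonds that change, the level, the medium and what was asked; it could see no number of the calculation. The step as drawn is `C[C:1](C)=[N+:3]=[N-:2].C[C:6](C)=[CH:9]C(=O)C(F)(F)F>>C[C:1]1(C)[N:3]=[N:2][C:6](C)(C)[CH:9]1C(=O)C(F)(F)F`. As drawn, from left to right, this step is a 1,3-dipolar cycloaddition of a diazo compound to an alkene. Partner A is `C[C:1](C)=[N+:3]=[N-:2]`, which bears C1, N2 and N3, and partner B is `C[C:6](C)=[CH:9]C(=O)C(F)(F)F`, which bears C6 and C9.

Reading the drawing gives the frame. C1 carries two methyl groups, C6 carries two more, and C9 carries a hydrogen and the carbonyl group with its trifluoromethyl group. Two bonds form, C1-C9 and N2-C6. C1-N3 and C9-C6 each drop to a single bond. The product is a five-membered ring of C1, N3, N2, C6 and C9.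

How high should the barrier be? The forecaster reasoned that the two methyl groups on C1 made the diazo carbon nucleophilic and that the trifluoromethyl ketone made the alkene electrophilic. The forecaster argued that C6 was the electron-poor end of the alkene. It judged that joining C1 to C9 was therefore the less favourable pairing and that the methyl groups on C6 hindered the approach of N2. Those two factors should cost some energy, but the pairing of an electron-rich dipole with an electron-poor alkene should still hold the barrier down.

What should the transition state look like? The forecaster expected C1-C9 to be the shorter of the two forming bonds, since the nucleophilic carbon would drive it. N2-C6 should stay the longer, formed at a carbon with two methyl groups and under a weaker electronic drive. The forecaster concluded that a structure with both distances beyond their final lengths would be central.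

Now the two forming bonds, one at a time. The optimised structure has a C1-C9 distance of 2.38 Å at the transition state. The forecast of 2.20 Å for C1-C9 came out 0.18 Å too short. On the nitrogen side the same structure shows an N2-C6 distance of 2.02 Å. The forecast of 2.45 Å for N2-C6 came out 0.43 Å too long. The closed ring has a C1-C9 distance of 1.56 Å at the product end of the path and an N2-C6 distance of 1.50 Å.

Does the path pause anywhere between the two ends? The path has a single stage.

How far have the bonds come at the saddle point? By bond order is meant the Wiberg bond order in the IAO basis, by charge the IAO charge, at B3LYP-D3(BJ)/def2-SVP. The three other bonds of the ring stand at a bond order of 1.30 for C1-N3 at the transition state, a bond order of 1.35 for C9-C6 and a bond order of 2.19 for N3-N2. For the forming pair, C1-C9 has made 29% of its change in bond order, and N2-C6 has made 43% of its change in bond order. On average the two forming bonds stand at 36% of their change in bond order. The blind forecast that the transition state would be central does not hold: this is an early transition state.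

Which way has charge moved once the two molecules meet? Partner A has given up 0.19 e of charge at the transition state, and partner B has taken up 0.19 e of charge at the transition state. The frontier orbitals of the separate partners come next. The gap from the HOMO of partner B to the LUMO of partner A at B3LYP-D3(BJ)/def2-SVP, 6.4 eV, is larger than the gap from the HOMO of partner A to the LUMO of partner B at B3LYP-D3(BJ)/def2-SVP, 3.1 eV. The two levels of that second pair are the HOMO of partner A at -5.4 eV at B3LYP-D3(BJ)/def2-SVP and the LUMO of partner B at -2.3 eV at B3LYP-D3(BJ)/def2-SVP.

What does it cost to bend the two partners into this shape? Here the level is ωB97M-V/def2-TZVP//B3LYP-D3(BJ)/def2-SVP in the gas phase, energies are told in electronic energy and a barrier is measured from the complex of the two partners, save where something else is named. The electronic distortion energy of partner B at B3LYP-D3(BJ)/def2-SVP in the gas phase, 11.4 kcal/mol, is smaller than that of partner A, 19.3 kcal/mol. Counted from the separated molecules, the 19.3 kcal/mol of electronic energy to distort partner A, the 11.4 kcal/mol of electronic energy to distort partner B and the electronic interaction energy of -27.7 kcal/mol between them add up to the barrier of 3.0 kcal/mol in electronic energy above the separated molecules at B3LYP-D3(BJ)/def2-SVP in the gas phase.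

Where does the whole step end, and how high is the pass on the way there? Across the step the calculation has a -32.0 kcal/mol reaction energy at ωB97M-V/def2-TZVP//B3LYP-D3(BJ)/def2-SVP in the gas phase, in electronic energy, between the minima at the two ends of the path. For the climb itself the computed value is a 13.8 kcal/mol barrier at ωB97M-V/def2-TZVP//B3LYP-D3(BJ)/def2-SVP in the gas phase, in electronic energy, above the complex of the two partners. The blind forecast of 13.5 kcal/mol for the barrier in electronic energy above the complex of the two partners at ωB97M-V/def2-TZVP//B3LYP-D3(BJ)/def2-SVP in the gas phase came out 0.3 kcal/mol too low, which counts as a hit.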